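The forecaster saw the structures, the bonds that change, the level, the medium and the question. It saw no number from the calculation. I start where it started, with the step as drawn: `CO/[CH:7]=[CH:1]/[CH:2]=[CH:9]/C.FC(F)C[CH:4]=[O:5]>>CO[C@@H:7]1[CH:1]=[CH:2][C@H:9](C)[O:5][C@@H:4]1CC(F)F`.

The step drawn here, read from left to right, is a hetero-Diels-Alder reaction of a diene with a heterodienophile.

Partner A is `C/[CH:9]=[CH:2]/[CH:1]=[CH:7]/OC`, which bears C1, C2, C7 and C9, and partner B is `[O:5]=[CH:4]CC(F)F`, which bears C4 and O5.

I read the drawing atom by atom. The methoxy group stands on C7. The methyl group stands on C9. C4 is the aldehyde carbon, and it bears the difluoroethyl chain. C7-C4 forms. C9-O5 forms. C1-C2 rises to a double bond. C7-C1 drops to a single bond. C2-C9 drops to a single bond. C4-O5 drops to a single bond. The product ring holds six atoms: C7, C1, C2, C9, O5 and C4.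

Now I follow the forecaster's reasoning, one commitment at a time. The forecaster reasoned that the methoxy group would raise the occupied orbital of partner A. It reasoned that the difluoroethyl chain would lower the empty orbital of the carbonyl. It thought this pairing should keep the barrier below that of an unactivated cycloaddition. The forecaster argued that C9 would be the stronger nucleophilic end and would prefer C4. It judged the drawn link from C9 to O5 a mismatch that should push the barrier up.

Then the bonds. The forecaster reasoned that C4 would be the natural electrophile for C7. It expected C7-C4 to be substantially advanced at the transition state. It expected C9-O5 to trail and stay long. From that the forecaster concluded that the transition state should lie around the middle of the path.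

I turn to the calculation and take the carbon-carbon bond. The optimised saddle point has C7-C4 at 2.03 Å at the transition state. The forecast of 2.05 Å for C7-C4 proved 0.02 Å too long, which counts as a hit.

Now the carbon-oxygen bond. The same structure has C9-O5 at 2.03 Å. The forecast of 2.45 Å for C9-O5 proved 0.42 Å too long.

For scale I set beside them C7-C4 at 1.54 Å at the product end of the path and C9-O5 at 1.43 Å.

How far have the bonds come? By bond order is meant the Wiberg bond order in the IAO basis, by charge the IAO charge, at B3LYP-D3(BJ)/def2-SVP. The two new contacts carry a bond order of 0.45 for C7-C4 at the transition state and a bond order of 0.35 for C9-O5. Along the old diene chain I read a bond order of 1.46 for C1-C2, a bond order of 1.32 for C7-C1 and a bond order of 1.41 for C2-C9. The old carbonyl shows a bond order of 1.41 for C4-O5. C7-C4 has covered 48% of the way to its product bond order, and C9-O5 has covered 37% of the way to its product bond order. The two forming bonds have made 42% of their change in bond order on average. The calculation also assigns the pair a synchronicity of 0.87 at the transition state. The blind forecast that the transition state would be central holds: the transition state is central. The path has a single stage.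

Energy comes next. What follows is electronic energy at ωB97M-V/def2-TZVP on geometries from B3LYP-D3(BJ)/def2-SVP in the gas phase, with each barrier counted from the separated molecules, wherever nothing else is named.

What does it cost to bend both partners into shape, and what comes back between them? The 28.7 kcal/mol of electronic energy to distort partner A, the 15.3 kcal/mol of electronic energy to distort partner B and the electronic interaction energy of -26.0 kcal/mol between them add up to the barrier of 18.0 kcal/mol in electronic energy above the separated molecules at B3LYP-D3(BJ)/def2-SVP in the gas phase.

Across the whole step I get a reaction energy that comes to -26.3 kcal/mol between the separate, relaxed molecules of the two sides, in electronic energy at ωB97M-V/def2-TZVP//B3LYP-D3(BJ)/def2-SVP in the gas phase.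

One question remains: how high is the climb? In the calculation, one set of structures, the saddle point and the minima on both sides as optimised at B3LYP-D3(BJ)/def2-SVP, gives a barrier in electronic energy above the separated molecules in the gas phase of 18.0 kcal/mol at B3LYP-D3(BJ)/def2-SVP, 17.5 kcal/mol at B3LYP-D3(BJ)/6-31G(d), 21.7 kcal/mol at B3LYP-D3(BJ)/def2-TZVP, 16.5 kcal/mol at PBE0-D3(BJ)/def2-SVP and 23.1 kcal/mol at ωB97M-V/def2-TZVP. The blind forecast of 27.0 kcal/mol for the barrier in electronic energy above the separated molecules at ωB97M-V/def2-TZVP//B3LYP-D3(BJ)/def2-SVP in the gas phase proved 3.9 kcal/mol too high.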